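The forecaster could see the drawing, the list of changing bonds, the level and the medium, and it could see no number from the calculation: no energy, no length, no bond order. The reaction as drawn is `C[C:3](N)=[C:1](C)C.C[C:9](=O)[NH2:7]>>C[C:9](=O)[C:3](C)(N)[C:1](C)(C)[NH2:7]`. To fix the names, partner A is `C[C:9]([NH2:7])=O`, which bears N7 and C9, and partner B is `C[C:1](C)=[C:3](C)N`, which bears C1 and C3.

Read it the way you would read any scheme. In partner A, C9 carries a methyl group, the carbonyl oxygen and N7, and N7 is a plain amide nitrogen. In partner B, C1 carries two methyl groups and is double-bonded to C3, and C3 carries a methyl group and an amino group. In the product, C9 keeps its oxygen and its methyl group but sits on C3, and N7 sits on C1. Two bonds form and one breaks: C9-C3 forms, N7-C1 forms and C9-N7 breaks, while C3-C1 drops to a single bond. C9, N7, C1 and C3 are the reacting atoms, and at the transition state they form a ring of four atoms.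

The forecaster reasoned that a four-center addition across a double bond would be costly in itself, with the new bonds forced into poor overlap. It expected two features of these partners to make matters worse. The forecaster argued that delocalization of the nitrogen lone pair into the carbonyl group would strengthen C9-N7 and that breaking it would demand much energy. The forecaster judged the polarity of the step to be mismatched: C1 should be the electron-rich carbon of partner B, yet it would receive N7 while the electrophilic carbon C9 would go to C3. The charge flow of partner B was thought to oppose the bond changes. The forecaster inferred a figure for the barrier from these points.

The forecaster reasoned that C9-N7 would need to be well along toward cleavage before the new bonds gained much strength. It concluded that the transition state would be central. It expected both forming bonds to be still long at that point. It expected C9-C3 to be somewhat shorter than N7-C1, since bonding to the carbonyl carbon should be the better-developed interaction.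

Now to the calculation. Unless something else is named, an energy here is an electronic energy at B3LYP-D3(BJ)/def2-SVP in the gas phase, and a barrier is counted from the complex of the two partners. For this step it arrives at a 62.7 kcal/mol barrier in electronic energy above the complex of the two partners at B3LYP-D3(BJ)/def2-SVP in the gas phase. The blind forecast of 52.0 kcal/mol for the barrier in electronic energy above the complex of the two partners at B3LYP-D3(BJ)/def2-SVP in the gas phase was 10.7 kcal/mol too low. Along the way, the path has a single stage. The calculation also reports a reaction energy in electronic energy between the minima at the two ends of the path at B3LYP-D3(BJ)/def2-SVP in the gas phase that comes to 11.6 kcal/mol.

What does it take to get the two molecules ready? Bending the first one costs 32.2 kcal/mol of electronic energy to distort partner A into its transition-state shape at B3LYP-D3(BJ)/def2-SVP in the gas phase. The second one asks for 23.6 kcal/mol of electronic energy to distort partner B into its transition-state shape at B3LYP-D3(BJ)/def2-SVP in the gas phase. Set against these stands an electronic interaction energy of -2.5 kcal/mol between the two distorted partners at the transition state at B3LYP-D3(BJ)/def2-SVP in the gas phase.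

Next, the geometry of the top of the climb. The optimised structure has C9-C3 at 1.94 Å at the transition state. The forecast of 2.05 Å for C9-C3 was 0.11 Å too long, which counts as a hit. The other new contact stands with N7-C1 at 2.02 Å. The forecast of 2.15 Å for N7-C1 was 0.13 Å too long, which counts as a hit. For scale, the path closes with C9-C3 at 1.55 Å at the product end of the path and N7-C1 at 1.47 Å. The third changing bond goes from C9-N7 at 1.37 Å at the reactant end of the path to C9-N7 at 1.55 Å at the transition state.

By bond order is meant the Wiberg bond order in the IAO basis, by charge the IAO charge. The same structure carries a C9-C3 bond order of 0.48 at the transition state, an N7-C1 bond order of 0.38 and a C9-N7 bond order of 0.82. Between the two alkene carbons there remains a C3-C1 bond order of 1.17. C9-C3 has covered 52% of the way to its product bond order. N7-C1 has covered 38% of the way to its product bond order. C9-N7 has covered 33% of the way to its product bond order. The forecaster's guess that C9-N7 would be well along toward cleavage before the new bonds gained much strength does not hold. On average the three forming and breaking bonds stand at 41% of their change in bond order. The calculation adds a synchronicity of 0.86 at the transition state. The blind forecast that the transition state would be central holds: the transition state is central.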